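What the forecaster could see were the drawn structures, the bonds that change, the level and the medium. What it could not see was any number from the calculation. The step on the page is `COC(=O)[C:2]1=[CH:8][CH:9]=[CH:5][C@@H:3]1[SiH3:4]>>COC(=O)[C:2]1=[CH:3][C@@H:5]([SiH3:4])[CH:9]=[CH:8]1`. As drawn, from left to right, this step is a [1,5]-sigmatropic shift of a silyl group around a cyclopentadiene ring.

Start with the drawing. The ring has five carbons. C3 is the saturated ring carbon and carries the silyl group, and its two ring neighbours are C2 and C5. The ester group sits on C2, and C2 is a double-bond carbon in both structures. Si4-C5 forms and Si4-C3 breaks. Around the ring, C3-C2 rises to a double bond, C9-C8 rises to a double bond, C5-C9 drops to a single bond and C8-C2 drops to a single bond.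

The forecaster reasoned that silicon makes a good migrating group. It thought the silicon-carbon bond long and fairly weak. It pictured silicon as large and polarizable, with low-lying empty orbitals that let it bridge two carbons in a three-centre arrangement. The forecaster judged that these features should lower the barrier compared with a hydrogen shift on the same ring. The ester group on C2 was thought to stay conjugated with the ring double bonds in both structures. The forecaster concluded that the step should be close to thermoneutral. The forecaster argued that such a step should pass through a central transition state with silicon bridging C3 and C5 at roughly equal distances. Each of the two silicon-carbon contacts was thought to be stretched beyond a normal bond but still within bonding range. The forecaster expected Si4-C3 to be marginally shorter than Si4-C5.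

Now to the calculation, and to the question a bench chemist asks about any step: how high is the climb? For the energies, the level is ωB97M-V/def2-TZVP//B3LYP-D3(BJ)/def2-SVP in the gas phase and the energies are given in free energy (harmonic, 1 M), unless something else is named; a barrier is counted from the reactant at its lowest located minimum. The path runs in one stage. The move of the silyl group from C3 to C5 has a barrier in free energy (harmonic, 1 M) above the reactant at its lowest located minimum at ωB97M-V/def2-TZVP//B3LYP-D3(BJ)/def2-SVP in the gas phase that comes to 12.9 kcal/mol. The blind forecast of 15.0 kcal/mol for the barrier in free energy (harmonic, 1 M) above the reactant at its lowest located minimum at ωB97M-V/def2-TZVP//B3LYP-D3(BJ)/def2-SVP in the gas phase lies 2.1 kcal/mol over the calculated value.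

Next, the two bonds at silicon. The old bond starts as Si4-C3 measuring 1.93 Å at the reactant end of the path, and the new one ends as Si4-C5 measuring 1.93 Å at the product end of the path. What do they look like at the top of the climb? The optimised structure has Si4-C3 measuring 2.17 Å at the transition state. On that bond, the forecast of 2.17 Å for Si4-C3 is exactly the calculated value and counts as a hit. The other bond at the same point comes with Si4-C5 measuring 2.16 Å. The forecast of 2.24 Å for Si4-C5 is 0.08 Å longer than the calculated value and counts as a hit. Side by side, Si4-C5 at the transition state, 2.16 Å, and Si4-C3, 2.17 Å, are about the same.

Lengths alone leave open how far the bonding has moved. For that question, by bond order is meant the Wiberg bond order in the IAO basis, by charge the IAO charge, at B3LYP-D3(BJ)/def2-SVP. The top of the climb carries a bond order of 0.41 for Si4-C3 at the transition state and a bond order of 0.43 for Si4-C5. Around the ring, one pair of bonds shows a bond order of 1.30 for C3-C2 and a bond order of 1.49 for C9-C8. The other pair shows a bond order of 1.31 for C5-C9 and a bond order of 1.37 for C8-C2.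

The charges on the three atoms at the centre of the move can be read in pairs. The atom that loses silicon runs from C3 with a charge of -0.35 e at the reactant end of the path to C3 with a charge of -0.22 e at the transition state. The atom that receives it runs from C5 with a charge of -0.13 e at the reactant end of the path to C5 with a charge of -0.23 e at the transition state. The migrating atom runs from Si4 with a charge of 0.65 e at the reactant end of the path to Si4 with a charge of 0.69 e at the transition state.

How far along is the step at its top? Si4-C5 has covered 52% of the way to its product bond order, and Si4-C3 has covered 51% of the way to its product bond order. The two forming and breaking bonds have made 51% of their change in bond order on average. The pair of bonds has a synchronicity of 1.00 at the transition state. The blind forecast that the transition state would be central holds: this is a central transition state.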